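Trust nothing that the drawing does not show. At the reactant end of the path stand two molecules, with no bond between them. The reaction as drawn is `[CH:2]#[N+:8][S-:4].C=CCOC(=O)[CH:9]=[CH2:3]>>C=CCOC(=O)[C@@H:9]1[CH:2]=[N:8][S:4][CH2:3]1`. As drawn, from left to right, this step is a 1,3-dipolar cycloaddition of a nitrile sulfide to an alkene.

Read the left side atom by atom. In one molecule, C2 carries one hydrogen and is joined by a triple bond to N8, which has a formal positive charge; N8 is bonded to S4, which has a formal negative charge. In the other molecule, C9 carries one hydrogen and the ester group, an allyl ester, and is joined by a double bond to C3, a methylene end. The allyl group has a carbon-carbon double bond of its own, and the right side shows that bond unchanged.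

Now the right side. The drawn product holds a five-membered ring. Going round it from C9, the ring atoms are C2, N8, S4 and C3, and C3 is bonded back to C9. Two bonds form, C2-C9 and S4-C3. C9-C3 drops to a single bond. C2-N8 drops to a double bond. The formal charges drawn on N8 and S4 are gone on the right side.

The drawing ends there, and four things stay open. How high is the barrier? Where does the transition state lie? How far have the bond changes come at it? What separates the two ends of the path in energy?

Energies and bond orders are needed from here on. The level is B3LYP-D3(BJ)/def2-SVP in the gas phase and the energies are given in electronic energy, unless something else is named; a barrier is counted from the complex of the two partners. By bond order is meant the Wiberg bond order in the IAO basis.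

How long are C2-C9 and S4-C3 on the climb? 25% into the stretch of the path in which the bonds change, the electronic energy at B3LYP-D3(BJ)/def2-SVP in the gas phase stands at 7.2 kcal/mol above the complex of the two partners; C2-C9 is 2.48 Å long (bond order 0.12), S4-C3 is 2.76 Å long (0.19).

Where does the transition state lie? The transition state comes at 39% of the stretch of the path in which the bonds change.

How far have the bond changes come at it? Judged by how far the bond changes have come at the transition state, 28% on average (under 40% early, over 60% late), the transition state is early; the per cent of the stretch says where it lies on the way, which is another measure. The path has a single stage. The transition state is s-cis: the oxygen of the non-reacting carbonyl group on C9 lies on the same side of its bond to C9 as the double bond C9-C3.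

How high does that transition state stand? The calculation finds a barrier in electronic energy above the complex of the two partners at B3LYP-D3(BJ)/def2-SVP in the gas phase that comes to 8.4 kcal/mol. Beside it stands a barrier in electronic energy above the complex of the two partners at ωB97M-V/def2-TZVP//B3LYP-D3(BJ)/def2-SVP in the gas phase that comes to 11.1 kcal/mol.

What do C2-C9 and S4-C3 show on the far side of that barrier? 52% into the stretch of the path in which the bonds change, the electronic energy at B3LYP-D3(BJ)/def2-SVP in the gas phase stands at 6.4 kcal/mol above the complex of the two partners; C2-C9 is 2.10 Å long (bond order 0.43), S4-C3 is 2.56 Å long (0.47). The point at 52% of that stretch is not the path's end: its energy stands 43.4 kcal/mol above the minimum at the product end of the path. For the whole step the calculation has a reaction energy in electronic energy between the minima at the two ends of the path at B3LYP-D3(BJ)/def2-SVP in the gas phase that comes to -37.0 kcal/mol. B3LYP-D3(BJ)/def2-SVP puts this step's reaction energy too high: on the same geometries ωB97M-V/def2-TZVP gives -45.5 kcal/mol.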